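Student: When these two molecules meet, how high is the barrier, and what does the transition state look like?

Tutor: Let me begin with what a forecaster thought who saw only the drawings. The forecaster pictured a three-atom dipole adding across a carbon-oxygen double bond in a single event. It reasoned that the terminal oxygen of the dipole carries the negative charge and should be the strongest nucleophile at hand. The forecaster judged the carbon of the ketone group to be the most electrophilic site, so the contact between those two atoms was expected to be the shorter one at the saddle point. The other contact would join the carbon of the dipole to the ketone oxygen, which the forecaster thought a weak nucleophile, and that contact was expected to stay the longer of the two. On the height of the barrier, the forecaster argued that the methyl and methoxymethyl groups should make the ketone carbon less electrophilic and harder to reach than an aldehyde carbon would be. It thought that the methoxy group would pull some density away and partly offset this. The forecaster concluded that a positive barrier would have to be climbed from the free molecules. Finally, the forecaster reasoned that two sigma bonds would replace weak pi bonds with a large release of energy, so the saddle point should come early on the path.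

Now let us go through the same questions with the structures named properly. To fix the names, partner A is `[CH2:5]=[O+:8][O-:1]`, which bears O1, C5 and O8, and partner B is `COC[C:7](C)=[O:6]`, which bears O6 and C7. The whole change is `[O+:8]([O-:1])=[CH2:5].COC[C:7](C)=[O:6]>>COC[C@@:7]1(C)[O:1][O:8][CH2:5][O:6]1`. Reading the drawing, C5-O6 forms and O1-C7 forms, and the product `COC[C@:7]1(C)[O:6][CH2:5][O:8][O:1]1` holds a ring of five atoms, three of them oxygen. In partner A the bond C5-O8 drops to a single bond, and in partner B the bond O6-C7 drops to a single bond.

Start with the geometry. At the saddle point the reacting atoms form a ring of five atoms, and the motion across it has a single imaginary frequency of 198i cm-1. The optimised structure has C5-O6 measuring 2.20 Å at the transition state. On that distance, the forecast of 2.40 Å for C5-O6 was 0.20 Å too long. Turning to the other side of the ring, we meet O1-C7 measuring 2.20 Å. The forecast of 2.05 Å for O1-C7 was 0.15 Å too short, which counts as a hit. For scale, the finished ring has C5-O6 measuring 1.41 Å at the product end of the path and O1-C7 measuring 1.44 Å.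

Lengths are one way to ask how far a bond has come; bond orders are another. A word on definitions: the charges are IAO charges and the bond orders are of Wiberg's kind, in the IAO basis, at B3LYP-D3(BJ)/def2-SVP. In these terms C5-O6 has made 16% of its change in bond order at the transition state, and O1-C7 has made 18% of its change in bond order. The two old double bonds can be read the same way, with a C5-O8 bond order of 1.50 and an O6-C7 bond order of 1.63. As to where on the path the saddle point lies, the blind forecast that the transition state would be early holds: this is an early transition state.

You may also ask whether charge moves between the two molecules. By the computed charges, partner A has given up 0.03 e of charge at the transition state. The frontier orbitals give two pairings to look at, and the gap from the HOMO of partner A to the LUMO of partner B at B3LYP-D3(BJ)/def2-SVP, 6.1 eV, is larger than the gap from the HOMO of partner B to the LUMO of partner A at B3LYP-D3(BJ)/def2-SVP, 4.0 eV.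

That leaves the energy, which needs a convention: what follows is electronic energy at M06-2X/def2-TZVP on geometries from B3LYP-D3(BJ)/def2-SVP in the gas phase wherever nothing else is named, with each barrier counted from the separated molecules. The ring closure comes with a -60.7 kcal/mol reaction energy in electronic energy between the separate, relaxed molecules of the two sides at M06-2X/def2-TZVP//B3LYP-D3(BJ)/def2-SVP in the gas phase. A surrounding medium has its say as well, for going from the gas phase to a conductor-like polarizable continuum model of toluene at B3LYP-D3(BJ)/def2-SVP, in electronic energy, raises the barrier, counted from the separated molecules, by 2.4 kcal/mol. For a second medium, going from the gas phase to a conductor-like polarizable continuum model of acetonitrile at B3LYP-D3(BJ)/def2-SVP, in electronic energy, raises the barrier, counted from the separated molecules, by 4.7 kcal/mol. Your main question was the height of the saddle point itself, and here the calculation arrives at a -10.6 kcal/mol barrier in electronic energy above the separated molecules at M06-2X/def2-TZVP//B3LYP-D3(BJ)/def2-SVP in the gas phase. Set against this number, the blind forecast of 8.0 kcal/mol for the barrier in electronic energy above the separated molecules at M06-2X/def2-TZVP//B3LYP-D3(BJ)/def2-SVP in the gas phase was 18.6 kcal/mol too high.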